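Student: What changes, bond by bond, in `c1(ccc(Cl)cc1)/[CH:9]=[CH:5]/C(c1[nH]c(c(c1)Cl)Cl)=O.[CH:1]1=[CH:4]C[CH:6]=[CH:8]1.FC(F)(c1cc(NC(=S)NC2CCCCC2)cc(c1)C(F)(F)F)F>>c1(ccc(cc1)Cl)[C@H:9]1[C@H:5](C(c2[nH]c(Cl)c(Cl)c2)=O)[C@@H:4]2[CH:1]=[CH:8][C@H:6]1C2.FC(F)(c1cc(NC(NC2CCCCC2)=S)cc(C(F)(F)F)c1)F`, and how high is the barrier?

Tutor: Take the bonds as drawn: C9-C6 forms, and C5-C4 forms. In the substrate, C5-C9 drops to a single bond. In the cyclopentadiene, C6-C8 becomes a single bond, C1-C4 turns into a single bond, and C8-C1 turns into a double bond. Read left to right, the step is a Diels-Alder reaction of an unsaturated carbonyl compound with a thiourea beside it.

Now look at what sits on the reacting atoms. C5 carries the carbonyl carbon, and that carbonyl carbon also bears the dichloropyrrole ring. C9 carries the chlorophenyl ring. Each of these two alkene carbons keeps one hydrogen. In the cyclopentadiene, C4 and C6 are the ring carbons on either side of the methylene carbon, and in the product that methylene carbon bridges C4 and C6. C1 and C8 each carry one hydrogen. The aryl cyclohexyl thiourea, with two trifluoromethyl groups on its aryl ring, is drawn the same on both sides of the arrow.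

The two alkene carbons bear different groups, so C9-C6 and C5-C4 are different bonds in different surroundings. That opens some questions. At the saddle point, how long is each new bond? Have the two reached the same point? And what has become of the double bonds of the substrate and of the cyclopentadiene? Coordinates and energies stem from a neural network potential named OrbMol v2. The potential imitates ωB97M-V with def2-TZVPD. Geometries and energies both include a correction from a small network taught on related steps at the potential's target DFT level.

The optimised structure shows C9-C6 of length 2.05 Å and C5-C4 at 2.39 Å at the saddle point. For comparison, there are a C9-C6 distance of 1.57 Å at the path's end and a C5-C4 distance of 1.57 Å at the end of the path.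

Next come the bond orders, and Wiberg bond orders were computed with GFN2-xTB. The two new bonds have a C9-C6 bond order of 0.41 in the transition structure and a C5-C4 bond order of 0.22. On the substrate side there is a C5-C9 bond order of 1.38. In the cyclopentadiene ring the computation finds a C6-C8 bond order of 1.40, a C8-C1 bond order of 1.40 and a C1-C4 bond order of 1.50.

That leaves your question about the barrier. For the energies, the measure is gas-phase electronic energy, from the path's first minimum; at the start of the path the molecules form one complex. The step has a barrier of 17.8 kcal/mol. And where does the step finish in energy? It comes with a -20.4 kcal/mol reaction energy from the first minimum to the last, where the products stay together as one complex. A single arrangement and conformer of the partners was followed, and a lower one may exist. A hydrogen bond that is not drawn joins a hydrogen on nitrogen of the aryl cyclohexyl thiourea to a carbonyl oxygen of the substrate at the start and at the saddle point. The drawing leaves out a hydrogen bond from a hydrogen on nitrogen of the substrate to a nitrogen of the aryl cyclohexyl thiourea, present at the start and at the transition state. The carbonyl group on the alkene lies under the diene (endo), and the other approach is not told here.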